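Which bonds must be made and broken, atom by atom, to get from the left side to the right side of `N#Cc1cccc([C:4](=[O:2])[N-:6][N+:7]#[C:1]c2ccccc2)c1>>N#Cc1cccc(-[c:4]2[o:2][c:1](-c3ccccc3)[n:7][n:6]2)c1`?

As drawn, from left to right, this step is a ring closure of an N-acyl nitrile imine to a 1,3,4-oxadiazole.

One bond has to be made: C1-O2, between the carbon at one end of the chain and the carbonyl oxygen at the other. None has to be broken outright, and three bonds change their order. C4-O2 drops to a single bond from the carbonyl double bond. N6-C4, drawn single in the reactant, rises to a double bond. C1-N7 drops from a triple bond to a double bond.

Now take the reactant along its chain. C4 is the carbonyl carbon. It carries O2 as its double-bonded oxygen, a benzene ring with a cyano group meta to C4, and N6. N6 is a two-connected nitrogen with a formal negative charge, bonded to C4 and to N7. N7 bears the formal positive charge and is bonded to N6 and, by the triple bond, to C1. C1 is a two-connected carbon whose other substituent is an unsubstituted phenyl ring. The two formal charges stand on neighbouring nitrogens and cancel, and the molecule is neutral overall. The chain O2, C4, N6, N7, C1 is five atoms long, with O2 and C1 at its two ends. Neither outer ring has a bond among the changes, and the cyano group stays as drawn. Reactant and product are isomers.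

In the product, the new C1-O2 bond closes a five-membered ring of one oxygen, two nitrogens and two carbons, and the formal charges are gone. O2 now bears two carbons, C1 and C4, and each of these carbons keeps its own outer ring.

In this class one molecule passes through the saddle point; level, geometries and harmonic frequencies: B3LYP-D3(BJ)/def2-SVP; an ideal gas, 298.15 K, 1 atm; barriers count from the reactant at its lowest located minimum.

The Gibbs free energy of activation is the electronic barrier plus the changes in zero-point energy and thermal enthalpy, plus the entropy term, which is minus the temperature times the change in entropy.

6.9 kcal/mol in electronic energy, 7.4 kcal/mol in free energy: a correction of +0.5 kcal/mol.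

By itself the entropy term is +1.5 kcal/mol: on one molecule's way to the saddle point, translation and nearly all rotation stay as they were.

97 reactions counted for the class: a median correction of +0.8 kcal/mol, four in five between +0.4 kcal/mol and +1.4 kcal/mol; here it lies inside that range.

Among these reactions a correction of +0.8 kcal/mol brought the electronic barrier to the one in free energy, within a margin of 0.6 kcal/mol, in at least four cases in five.

Here: 6.9 kcal/mol plus 0.8 kcal/mol makes 7.7 kcal/mol, against 7.4 kcal/mol computed: 0.3 kcal/mol apart, inside the margin.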